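On the left of `C[C:6]#[N+:5][O-:4].C/[CH:3]=[N:1]/c1ccc(Cl)cc1>>C[C:6]1=[N:5][O:4][C@H:3](C)[N:1]1c1ccc(Cl)cc1`, a methyl group sits on C6 of the nitrile oxide, a hydrogen and a methyl group sit on C3 of the imine, and a para-chlorophenyl ring sits on N1. The step drawn here, read from left to right, is a 1,3-dipolar cycloaddition of a nitrile oxide to an imine. In the nitrile oxide, C6 is triply bonded to N5, and N5 is singly bonded to O4; the drawing places a formal positive charge on N5 and a formal negative charge on O4. In the imine, C3 and N1 share a double bond, and the chlorine stands on the ring carbon opposite the one attached to N1. Two bonds form in this step: C6-N1 joins the nitrile oxide carbon to the imine nitrogen, and O4-C3 joins the nitrile oxide oxygen to the imine carbon. N1-C3 drops to a single bond. C6-N5, drawn as a triple bond on the left, is drawn as a double bond on the right. At the saddle point, the reacting atoms form a ring of five atoms. No bond to either methyl group or to the para-chlorophenyl ring stands among those that change, and every atom of both reactants appears in the product. What is new in the product is a five-membered ring closed through C6-N1 and O4-C3: C6 keeps its methyl group, N5 and O4 carry no formal charge, N1 bears the aryl ring as a ring nitrogen, and C3, with its methyl group and hydrogen, is a stereocentre, drawn as a single configuration. On geometries from B3LYP-D3(BJ)/def2-SVP throughout: electronic energies in the gas phase, with barriers from the separated molecules. -3.3 kcal/mol: by so much this step's barrier moves from M06-2X/def2-TZVP, 12.1 kcal/mol, to ωB97M-V/def2-TZVP, 8.8 kcal/mol. Over 57 steps of the class, computed alike, that change has a median of -2.5 kcal/mol; its middle eight tenths run from -3.3 kcal/mol to -1.6 kcal/mol: this step lies at the lower edge of that span. A next step of this class computed alike: its barrier at M06-2X/def2-TZVP plus the class's median, give or take 0.9 kcal/mol, is what to expect at ωB97M-V/def2-TZVP: it held in eight of ten or more of these steps. For this step too the sum came within the allowance: 9.6 kcal/mol, 0.8 kcal/mol from its barrier at ωB97M-V/def2-TZVP; without the median added the miss is 3.3 kcal/mol; this step is itself among the 57 steps counted.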